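`C[N:2](C)[C:1](=[O:3])[NH:5][CH:7]([OH:9])[OH:6]`

Three bonds have to break and one has to form: N2-C1 breaks, C7-N5 breaks, C7-H7 breaks, and N2-H7 forms. The reactant is `C[N:2](C)[C:1](=[O:3])[NH:5][CH:7]([OH:9])[OH:6]`. In it the carbonyl carbon C1 carries the dimethylamino nitrogen N2 on one side and N5 on the other, and N5 is bonded to C7, a carbon that holds two hydroxyl groups, O6 and O9, and the hydrogen H7. The whole change is `C[N:2](C)[C:1](=[O:3])[NH:5][CH:7]([OH:9])[OH:6]>>[H]/[O+:9]=[C-:7]\[OH:6].C[NH:2]C.[O:3]=[C:1]=[NH:5]`. One molecule gives three fragments: `C[NH:2]C`, which contains N2 with the former H7 now attached; `[NH:5]=[C:1]=[O:3]`, which keeps C1, O3 and N5; and `[H]/[O+:9]=[C-:7]\[OH:6]`, which keeps C7 with both of its oxygen atoms. In the drawn structures N5-C1 rises to a double bond, and C7-O9 rises to a double bond. H7 has to travel from C7 to N2, and the atoms N2, C1, N5, C7 and H7 are linked in sequence, so at the saddle point the reacting atoms form a ring of five atoms. How high is the climb to a saddle point at which three bonds are given up for one new bond? How much energy separates the two ends of the path? How much does each number move when the geometries are kept and only the level is changed? For the energies, barriers are counted from the minimum at the reactant end of the path; unless something else is named they are given in electronic energy, in the gas phase, at B3LYP-D3(BJ)/def2-SVP. At the geometry's own level the calculation gives a barrier of 87.0 kcal/mol in electronic energy above the minimum at the reactant end of the path at B3LYP-D3(BJ)/def2-SVP in the gas phase. For the energy between the ends it gives a reaction energy of 53.7 kcal/mol in electronic energy between the minima at the two ends of the path at B3LYP-D3(BJ)/def2-SVP in the gas phase. The same functional is taken next, with the basis set retained, and the calculation gives a barrier of 88.8 kcal/mol in electronic energy above the minimum at the reactant end of the path at B3LYP/def2-SVP//B3LYP-D3(BJ)/def2-SVP in the gas phase. As for the shift, going from B3LYP-D3(BJ)/def2-SVP to B3LYP/def2-SVP//B3LYP-D3(BJ)/def2-SVP, in electronic energy in the gas phase, raises the barrier, counted from the minimum at the reactant end of the path, by 1.8 kcal/mol. The reaction energy then comes out as a reaction energy of 52.7 kcal/mol in electronic energy between the minima at the two ends of the path at B3LYP/def2-SVP//B3LYP-D3(BJ)/def2-SVP in the gas phase. The next functional comes with another basis set, and the calculation gives a barrier of 89.5 kcal/mol in electronic energy above the minimum at the reactant end of the path at M06-2X/def2-TZVP//B3LYP-D3(BJ)/def2-SVP in the gas phase. Here going from B3LYP-D3(BJ)/def2-SVP to M06-2X/def2-TZVP//B3LYP-D3(BJ)/def2-SVP, in electronic energy in the gas phase, raises the barrier, counted from the minimum at the reactant end of the path, by 2.5 kcal/mol. Alongside it stands a reaction energy of 56.4 kcal/mol in electronic energy between the minima at the two ends of the path at M06-2X/def2-TZVP//B3LYP-D3(BJ)/def2-SVP in the gas phase. With the remaining functional the calculation gives a barrier of 87.6 kcal/mol in electronic energy above the minimum at the reactant end of the path at ωB97M-V/def2-TZVP//B3LYP-D3(BJ)/def2-SVP in the gas phase, together with a reaction energy of 54.6 kcal/mol in electronic energy between the minima at the two ends of the path at ωB97M-V/def2-TZVP//B3LYP-D3(BJ)/def2-SVP in the gas phase. For this level, going from B3LYP-D3(BJ)/def2-SVP to ωB97M-V/def2-TZVP//B3LYP-D3(BJ)/def2-SVP, in electronic energy in the gas phase, moves the barrier, counted from the minimum at the reactant end of the path, by 0.6 kcal/mol, which counts as about the same.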